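`C/[N:2]=[CH:9]/[O:5][CH:6]=O>>C[N:2]([CH:9]=[O:5])[CH:6]=O`

`C/[N:2]=[CH:9]/[O:5][C:6](=O)C(F)(F)F>>C[N:2]([CH:9]=[O:5])[C:6](=O)C(F)(F)F`

Read from left to right, both reactions drawn here are of one class: each is a Mumm rearrangement.

The hydrogen member and the trifluoromethyl member share a chain of four reacting atoms: N2, C9, O5 and C6. In each reactant, N2 bears a methyl group and is double-bonded to C9; C9 carries a hydrogen and a single bond to O5; O5 is joined to C6, and C6 carries a carbonyl oxygen. In both members, the N2-C6 bond forms and the O5-C6 bond breaks. In the same step, C9-O5 rises to a double bond and C9-N2 drops to a single bond. The one group that differs stands on C6: the hydrogen member has a hydrogen there, the trifluoromethyl member a trifluoromethyl group, joined through its carbon. C6 is itself a reacting atom, the atom at which the new bond to N2 forms and the bond to O5 breaks. The products are imides, with N2 bearing the methyl group and two carbonyl carbons, C9 and C6. The hydrogen member ends with two formyl groups on N2, the trifluoromethyl member with one formyl group and one trifluoroacetyl group.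

No structure is optimised anew for the other kind of energy: geometries and harmonic frequencies are those of B3LYP-D3(BJ)/def2-SVP; every barrier below is computed at B3LYP-D3(BJ)/def2-SVP in the gas phase; a gap is called only where it is larger than 1.0 kcal/mol; both members' barriers are counted from the reactant at its lowest located minimum; 298.15 K and 1 atm, ideal gas, are the conditions of the free energies. The hydrogen member's barrier stands at 22.8 kcal/mol and the trifluoromethyl member's at 15.9 kcal/mol in electronic energy: the two lie 6.9 kcal/mol apart, and the trifluoromethyl member has the lower barrier. The hydrogen member comes to a barrier of 22.7 kcal/mol in free energy, the trifluoromethyl member to one of 16.7 kcal/mol, a gap of 6.0 kcal/mol with the trifluoromethyl member as the lower. The hydrogen member's barrier moves by -0.1 kcal/mol from electronic energy to free energy, the trifluoromethyl member's by +0.8 kcal/mol; the gap between the two, counted as the trifluoromethyl member's barrier less the hydrogen member's, changes from -6.9 kcal/mol to -6.0 kcal/mol, by 0.9 kcal/mol. Over 136 counted pairs, made of 109 reactions of this class, by size, the median move is 0.2 kcal/mol for a barrier and 0.3 kcal/mol for a gap, and eight gaps of ten move by 0.6 kcal/mol or less; counted over the 70 pairs whose gap is called in electronic energy: the same order in free energy in 66, the other order in none, too close to call in 4; the count holds this pair too. Where a further pair of the class comes in, the gap in free energy is usually found within 0.6 kcal/mol of the gap in electronic energy; the barriers themselves move no further in this class: 0.2 kcal/mol in the median against 0.3 kcal/mol; how true the harmonic treatment is lies outside these numbers. Here the gap moves by 0.9 kcal/mol and so lies beyond the 0.6 kcal/mol that eight of ten keep; the trifluoromethyl member has the lower barrier in electronic energy and in free energy alike: the order holds.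

How often such an estimate holds was counted on some computed cases of the class; for further cases it may hold less often.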